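Start with what you can read off the drawing. The diene `C/[CH:8]=[CH:5]/[CH:9]=[CH:1]/OC` is common to both reactions: its C1 carries a methoxy group, its C8 carries a methyl group, and C9 and C5 lie between them. Its partner is an aldehyde, `[O:2]=[CH:3]C(F)F` in one member and `[O:2]=[CH:3]c1ncco1` in the other, with C3 as the carbonyl carbon and O2 as the carbonyl oxygen. Here is the difluoromethyl reaction as drawn: `CO/[CH:1]=[CH:9]/[CH:5]=[CH:8]/C.FC(F)[CH:3]=[O:2]>>CO[C@H:1]1[CH:9]=[CH:5][C@@H:8](C)[O:2][C@@H:3]1C(F)F`. What has to happen? C1-C3 forms and C8-O2 forms, so a six-membered ring closes. C3-O2, C1-C9 and C5-C8 each drop to a single bond, and C9-C5 rises to a double bond.

Now, what have we changed? One group, and it sits on C3 itself, an atom that gains a bond. You have difluoromethyl there in one member and oxazol-2-yl in the other.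

What should that change do, judging from the structures alone? The forecaster reasoned that the two fluorines would pull electron density out of C3 through the sigma bonds and lower the empty orbital of the carbonyl. It reasoned that the difluoromethyl group would have no conjugation to break on the way to the transition state. The forecaster argued that the oxazol-2-yl ring would also lower that orbital, by conjugation. It argued that the same conjugation would stabilise the aldehyde itself, and that part of it would be given up as C3 turned tetrahedral. It judged that this conjugation would activate an aldehyde more gently than the fluorines would. The forecaster expected the difluoromethyl member to have the lower barrier, and it guessed a size for the gap.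

Now the energies, under one convention: unless something else is named, barriers are counted from the separated molecules and given in electronic energy, in the gas phase, at ωB97M-V/def2-TZVP//B3LYP-D3(BJ)/def2-SVP. The blind forecast that the difluoromethyl member would have the lower barrier holds: the barrier in electronic energy above the separated molecules at ωB97M-V/def2-TZVP//B3LYP-D3(BJ)/def2-SVP in the gas phase for the difluoromethyl member, 22.2 kcal/mol, is lower than that for the oxazol-2-yl member, 23.8 kcal/mol. And the gap between the two? The barrier in electronic energy above the separated molecules at ωB97M-V/def2-TZVP//B3LYP-D3(BJ)/def2-SVP in the gas phase of the oxazol-2-yl member lies 1.6 kcal/mol above that of the difluoromethyl member. The blind forecast of 2.0 kcal/mol for the gap by which the difluoromethyl member would lie below the other, both barriers taken in electronic energy above the separated molecules at ωB97M-V/def2-TZVP//B3LYP-D3(BJ)/def2-SVP in the gas phase, came out 0.4 kcal/mol too large, which counts as a hit.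

Next, open up the two transition states. Each is exo, with six reacting atoms in its ring. Your eye goes to the carbon that carries the changed group: how long is the new bond at C3? C1-C3 at the transition state of the oxazol-2-yl member, 2.14 Å, is longer than that bond at the transition state of the difluoromethyl member, 2.09 Å. And how long is the new bond at the oxygen of the same carbonyl? C8-O2 at the transition state of the oxazol-2-yl member, 1.88 Å, is shorter than that bond at the transition state of the difluoromethyl member, 1.98 Å.

How far have the two new bonds come? For that you need one definition: by bond order is meant the Wiberg bond order in the IAO basis, at B3LYP-D3(BJ)/def2-SVP. The two members are about the same in the mean share of their change in bond order that the two forming bonds have made and the synchronicity, all at the transition state. As for the position of the saddle point on the path, the transition state is central in both members.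

Where does the step end? The reaction energy in electronic energy between the separate, relaxed molecules of the two sides at ωB97M-V/def2-TZVP//B3LYP-D3(BJ)/def2-SVP in the gas phase for the oxazol-2-yl member, -23.8 kcal/mol, is higher than that for the difluoromethyl member, -28.3 kcal/mol. Now set the two barriers side by side once more: the barrier in electronic energy above the separated molecules at B3LYP-D3(BJ)/def2-SVP in the gas phase for the oxazol-2-yl member, 18.9 kcal/mol, is higher than that for the difluoromethyl member, 15.0 kcal/mol.

Does the C8-O2 distance go along with the barrier here? In this pair the lower barrier in electronic energy above the separated molecules at ωB97M-V/def2-TZVP//B3LYP-D3(BJ)/def2-SVP in the gas phase goes with the longer C8-O2 distance at the transition state.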